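`[CH2:6]=[N+:9]=[N-:7].Fc1c(F)c(F)c([C:2]#[CH:3])c(F)c1F>>Fc1c(F)c(F)c([C:2]2=[CH:3][N:7]=[N:9][CH2:6]2)c(F)c1F`

`[CH2:6]=[N+:9]=[N-:7].c1coc([C:2]#[CH:3])n1>>c1coc([C:2]2=[CH:3][N:7]=[N:9][CH2:6]2)n1`

Taken from left to right as drawn, each of the two reactions is a 1,3-dipolar cycloaddition of a diazo compound to an alkyne.

Same in both reactions: the diazo compound on the left-hand side, with its methylene carbon C6, central N9 and terminal N7, and an alkyne partner whose C3 carries a hydrogen and whose C2 carries the group. Each right-hand side is one molecule holding a ring of five atoms, running C2, C3, N7, N9, C6 and back to C2.

Bonds, for both members at once. The right-hand side has two bonds that the left-hand side lacks: C6-C2 forms and N7-C3 forms. C6-N9 drops to a single bond. C2-C3 drops from a triple to a double bond. The formal plus on N9 and the formal minus on N7 are gone on the right.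

Now the one thing that differs: the group on C2. In the pentafluorophenyl member it is a six-membered carbon ring with a fluorine on each of the five free positions. In the oxazol-2-yl member it is a five-membered ring of three carbons, one oxygen and one nitrogen, attached through the carbon lying between the oxygen and the nitrogen. On the left, the group sits directly on an alkyne carbon, an atom whose bonds change. On the right, it sits on that same atom, now a ring carbon bonded to C3 and C6. That puts C3 and C6 next to the atom bearing the group, and N7 and N9 further off.

The structures of reactants and products were optimised once, at B3LYP-D3(BJ)/def2-SVP, and their harmonic frequencies come from that level too; either member's reaction energy is a difference between the separate, relaxed molecules of the two sides: right-hand side less left-hand side; lower means further towards the negative; at 1.0 kcal/mol or less apart, two reaction energies are too close to call; the reaction energies compared come from the single level B3LYP-D3(BJ)/def2-SVP, for the gas phase; in the free energies the temperature is 298.15 K and each molecule is an ideal gas at 1 atm; both reactions join two molecules into one; the entropy lost with the free motion of two molecules enters only the free energy, with a plus sign.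

In electronic energy the reaction energy of the pentafluorophenyl member is -56.8 kcal/mol and that of the oxazol-2-yl member -60.2 kcal/mol; the two differ by 3.4 kcal/mol, with the oxazol-2-yl member the lower.

In free energy, -39.4 kcal/mol is computed as the reaction energy of the pentafluorophenyl member, -42.5 kcal/mol as that of the oxazol-2-yl member; the oxazol-2-yl member's reaction energy is the lower of the two, by 3.1 kcal/mol.

The oxazol-2-yl member's reaction energy less the pentafluorophenyl member's equals the energy of an exchange on paper, in which the oxazol-2-yl member's reaction runs forwards and the pentafluorophenyl member's backwards.

The shifts from electronic energy to free energy are +17.4 kcal/mol (the pentafluorophenyl member) and +17.7 kcal/mol (the oxazol-2-yl member); the difference between the two changes by 0.3 kcal/mol, from -3.4 kcal/mol to -3.1 kcal/mol.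

Within the class (566 counted pairs from 491 reactions), a reaction energy shifts by 17.7 kcal/mol in the median, a difference by 0.6 kcal/mol (sizes only); eight in ten differences change by 1.3 kcal/mol at most; of 448 pairs with a lower member in electronic energy, that member is still the lower in free energy in 392, the other one in none, and the call is too close in 56; the pairs counted for the class include this pair.

In the case of one more pair from this class, estimate the difference in free energy by the one in electronic energy; eight times out of ten the two lie within 1.3 kcal/mol; of the 448 ranked pairs the ranking survives in 392; a difference changes by 0.6 kcal/mol in the median, a reaction energy on its own shifts by 17.7 kcal/mol: at least twice as much; the accuracy of the harmonic treatment is not what these counts test.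

Carried over unchanged, this pair's difference would be off by 0.3 kcal/mol, within the 1.3 kcal/mol allowed; and the oxazol-2-yl member keeps the lower reaction energy from electronic energy to free energy.

How often such an estimate holds was counted on some computed cases of the class; for further cases it may hold less often.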